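Which bonds have to be made and broken in `CC[C@@H:3](C(F)(F)F)[C:6](=O)[CH:4]=[N+:7]=[N-:9]>>CC[C@@H:3](C(F)(F)F)[CH:4]=[C:6]=O.[N:7]#[N:9]`, and what is each molecule on the two sides?

The step drawn here, read from left to right, is a Wolff rearrangement.

Start with the bonds. C3-C4 is the new bond on the product side, while C3-C6 and C4-N7 are gone. C3 passes from C6 to C4, and N7 leaves C4 with N9 still attached to it.

On the left stands a single molecule, a diazo ketone. Its carbonyl carbon, C6, carries oxygen by a double bond and has two carbon neighbours, C3 and C4. C3 is a stereocentre that bears one hydrogen, an ethyl group and a trifluoromethyl group. C4 bears one hydrogen and the diazo unit, in which N7 is drawn with a formal positive charge and the terminal N9 with a formal negative charge.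

On the right stand two molecules. One is a ketene, in which C6-C4 rises to a double bond. C6 there has two double bonds, one to oxygen and one to C4, and C4 is bonded to one hydrogen and to C3. The other is dinitrogen, in which N7-N9 is drawn as a triple bond and neither atom has a formal charge.

Only the level of the energy changes: the geometries are those of B3LYP-D3(BJ)/def2-SVP; the comparison is of electronic energies in the gas phase; a reaction energy is the difference between the separate, relaxed molecules of the two sides.

This step's reaction energy is -23.2 kcal/mol at B3LYP-D3(BJ)/def2-SVP and -29.5 kcal/mol at B3LYP-D3(BJ)/def2-TZVP; the shift is -6.3 kcal/mol.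

For this class (110 counted steps), the shift has a median of -5.9 kcal/mol, eight of ten from -6.4 kcal/mol to -5.3 kcal/mol; this step, one of those counted, lies inside that span.

On a further step of the class, take 5.9 kcal/mol off the value at B3LYP-D3(BJ)/def2-SVP, and the result estimates its reaction energy at B3LYP-D3(BJ)/def2-TZVP, give or take 0.6 kcal/mol, as far as that span reaches from the median; the margin is on the shift between the two levels alone, not on how accurate either level is.

This step by the rule: -23.2 kcal/mol less 5.9 kcal/mol comes to -29.1 kcal/mol; the calculation at B3LYP-D3(BJ)/def2-TZVP has -29.5 kcal/mol; 0.4 kcal/mol apart, inside the margin.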